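The forecaster saw the structures, the list of bonds that change, the level, the medium and the question that was put. No computed energy, length, charge or bond order was in view. The step on the page is `[Cl:2][C:6][Cl:9].CC(C)(c1cccc(C#N)c1)[C:4]#[CH:3]>>CC(C)(c1cccc(C#N)c1)[C:4]1=[CH:3][C@@:6]1([Cl:2])[Cl:9]`.

The step drawn here, read from left to right, is an addition of a singlet carbene to an alkyne (a cyclopropene forms).

Partner A is `[Cl:2][C:6][Cl:9]`, which bears Cl2, C6 and Cl9, and partner B is `[CH:3]#[C:4]C(C)(C)c1cccc(C#N)c1`, which bears C3 and C4.

What can be read from the drawing alone? C3 is the terminal alkyne carbon and carries hydrogen. C4 carries a quaternary carbon, which bears two methyl groups and an aryl ring. A cyano group sits meta on that ring. C6 carries the two chlorines, Cl2 and Cl9, and has no other neighbour in partner A. Two bonds form, C6-C3 and C6-C4. The product has a three-membered ring, and the triple bond of partner B appears there as a ring double bond.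

What should the transition state look like? The forecaster pictured C6 approaching the triple bond side-on. The forecaster reasoned that a strongly exothermic addition should pass through an early transition state. The forecaster expected both new bonds to be still long at that point, and expected them to differ from each other.

Which new bond should be the shorter one? The forecaster reasoned that an electrophilic carbene would build its shorter bond to the more accessible alkyne carbon, C3. The forecaster argued that developing positive charge should be better accommodated at the more substituted C4. C6-C4 was thought to stay the longer contact.

And how hard should the climb be? The forecaster judged that the chlorine lone pairs would make this carbene less reactive than bare methylene. The forecaster assumed that alkynes would react somewhat more slowly than comparable alkenes. It reasoned that the cyano group would make the alkyne slightly less nucleophilic and would nudge the barrier up. From these points the forecaster inferred one figure for the barrier, counted from the weakly bound complex.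

What kind of path connects the two ends? The optimised saddle point has a single imaginary frequency of 232i cm-1, and the path runs in one stage.

How far apart do the reacting carbons stand there? At the terminal carbon the optimised structure has C6-C3 measuring 2.61 Å at the transition state. The forecast of 2.12 Å for C6-C3 was 0.49 Å too short. At the substituted carbon the same structure has C6-C4 measuring 2.15 Å. The forecast of 2.48 Å for C6-C4 was 0.33 Å too long. The ring of the product has C6-C3 measuring 1.46 Å at the product end of the path and C6-C4 measuring 1.46 Å. Within the motion across the saddle point, C6-C3 makes up 24% of the stretching of the two forming bonds in the imaginary mode, and C6-C4 makes up 76% of the stretching of the two forming bonds in the imaginary mode.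

How high is the climb? What follows is electronic energy at ωB97X-D/def2-TZVP on geometries from B3LYP-D3(BJ)/def2-SVP in the gas phase wherever nothing else is named, with each barrier counted from the complex of the two partners. Across the whole step the path shows a -64.8 kcal/mol reaction energy in electronic energy between the minima at the two ends of the path at ωB97X-D/def2-TZVP//B3LYP-D3(BJ)/def2-SVP in the gas phase. For the climb to the saddle point, the calculation arrives at a barrier of 7.3 kcal/mol in electronic energy above the complex of the two partners at ωB97X-D/def2-TZVP//B3LYP-D3(BJ)/def2-SVP in the gas phase. The blind forecast of 9.0 kcal/mol for the barrier in electronic energy above the complex of the two partners at ωB97X-D/def2-TZVP//B3LYP-D3(BJ)/def2-SVP in the gas phase was 1.7 kcal/mol too high, which counts as a hit.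

Which way does electron density move between the partners? The frontier levels of partner A are the HOMO of partner A at -7.1 eV at B3LYP-D3(BJ)/def2-SVP and the LUMO of partner A at -3.4 eV at B3LYP-D3(BJ)/def2-SVP. Those of partner B are the HOMO of partner B at -7.3 eV at B3LYP-D3(BJ)/def2-SVP and the LUMO of partner B at -1.6 eV at B3LYP-D3(BJ)/def2-SVP. The gap from the HOMO of partner B to the LUMO of partner A at B3LYP-D3(BJ)/def2-SVP, 3.9 eV, is smaller than the gap from the HOMO of partner A to the LUMO of partner B at B3LYP-D3(BJ)/def2-SVP, 5.5 eV. Bond orders are Wiberg bond orders in the IAO basis and charges are IAO charges, at B3LYP-D3(BJ)/def2-SVP. On that scheme, partner B has given up 0.13 e of charge at the transition state, and partner A has taken up 0.13 e of charge at the transition state.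

How far have the bonds come at the saddle point? The bond order of C6-C3 at the transition state, 0.26, and that of C6-C4, 0.28, are about the same. The alkyne link between the two reacting carbons stands at a bond order of 2.58 for C3-C4 at the transition state. The two chlorine links of the carbene carbon show a bond order of 1.21 for Cl2-C6 and a bond order of 1.20 for C6-Cl9. Measured along each new bond, C6-C3 has made 24% of its change in bond order, and C6-C4 has made 27% of its change in bond order. On average the two forming bonds stand at 25% of their change in bond order. The blind forecast that the transition state would be early holds: the transition state is early.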